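`O=C[C:2](=[CH2:3])[CH2:9][S:8][C:4]#[N:7]>>O=C[C:2]([CH2:3][N:7]=[C:4]=[S:8])=[CH2:9]`

`COC(=O)C[C:2](=[CH2:3])[CH2:9][S:8][C:4]#[N:7]>>COC(=O)C[C:2]([CH2:3][N:7]=[C:4]=[S:8])=[CH2:9]`

The two reactions drawn here belong to one class: read from left to right, each is a [3,3]-sigmatropic rearrangement of an allylic cyanate or thiocyanate to an isocyanate or isothiocyanate.

The single change between the two structures stands on C2: the formyl member carries a formyl group there, and the (methoxycarbonyl)methyl member carries a methylene unit bearing a methyl ester. Each reactant is otherwise built the same way. An allyl unit runs from the terminal methylene carbon C3, double-bonded to C2, to the methylene carbon C9. On C9 stands the thiocyanate group, in which S8 is bonded to C9 and to C4, and C4 is triply bonded to N7. In both reactions, N7-C3 forms and S8-C9 breaks. C2-C3 drops to a single bond, while C9-C2 and C4-S8 each rise to a double bond, and the triple bond N7-C4 becomes a double bond. The reacting atoms C2, C3, N7, C4, S8 and C9 form a ring of six atoms. C2 belongs to that ring but to neither the forming nor the breaking bond. The varied group therefore sits next to both C3 and C9, the carbons that carry those two bonds. Each product is an allylic isothiocyanate, with N7 on C3, a terminal methylene at C9, and the varied group still on C2.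

All barriers here are electronic energies in the gas phase; two barriers that lie 1.0 kcal/mol or less apart count as too close to call; the zero of both barriers is the reactant at its lowest located minimum; the geometries come from B3LYP-D3(BJ)/def2-SVP for both levels.

At B3LYP/def2-SVP the calculation gives 21.5 kcal/mol for the formyl member and 23.6 kcal/mol for the (methoxycarbonyl)methyl member; the formyl member's is the lower by 2.1 kcal/mol.

For the formyl member the barrier at B3LYP-D3(BJ)/def2-SVP is 20.1 kcal/mol, for the (methoxycarbonyl)methyl member it is 19.9 kcal/mol; the gap, 0.2 kcal/mol, is too close to call.

The change from B3LYP/def2-SVP to B3LYP-D3(BJ)/def2-SVP moves the formyl member's barrier by -1.4 kcal/mol and the (methoxycarbonyl)methyl member's by -3.7 kcal/mol; with its sign, as the (methoxycarbonyl)methyl member's barrier less the formyl member's, the gap reads +2.1 kcal/mol and then -0.2 kcal/mol: a move of 2.3 kcal/mol.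

With 206 pairs of 148 reactions of this class counted, barriers move by 1.5 kcal/mol in the median, gaps by 0.5 kcal/mol, each taken without its sign; in eight of ten pairs the gap moves by 1.2 kcal/mol at most; where the gap is called at B3LYP/def2-SVP, in 144 pairs, the order holds at B3LYP-D3(BJ)/def2-SVP in 132, turns in none and is too close to call in 12; this pair is among those counted.

Turning to a further pair of the class, the gap at B3LYP/def2-SVP stands for the gap at B3LYP-D3(BJ)/def2-SVP, give or take 1.2 kcal/mol in eight cases of ten; against a gap's 0.5 kcal/mol, a barrier's own median move is 1.5 kcal/mol: twice as much or more; how true either level is lies outside these numbers.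

This pair's own move of the gap, 2.3 kcal/mol, lies beyond the 1.2 kcal/mol of eight in ten; the order of the two is called at B3LYP/def2-SVP and too close to call at B3LYP-D3(BJ)/def2-SVP.

How often such an estimate holds was counted on some computed cases of the class; for further cases it may hold less often.

The barriers are better taken from ωB97M-V/def2-TZVP, which on the same geometries gives 27.9 kcal/mol for the formyl member and 28.7 kcal/mol for the (methoxycarbonyl)methyl member.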